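What happens to the atoms in this step, and what can I carry over to a further step of the same sort?

Let us start with the drawing, and with what sits on the reacting atoms: `N#Cc1cccc(/[CH:1]=[CH:6]/[O:5][CH2:4][C:7]#[CH:9])c1>>N#Cc1cccc([C@@H:1]([CH:9]=[C:7]=[CH2:4])[CH:6]=[O:5])c1`.

As drawn, from left to right, this step is a propargyl Claisen-type [3,3]-sigmatropic rearrangement to an allene.

The reactant is an enol ether. C1 and C6 share a carbon-carbon double bond, C1 carries a benzene ring with a cyano group meta to the point of attachment, and C6 carries O5. O5 is bonded to the methylene carbon C4, and C4 is bonded to C7 of a terminal alkyne, whose other end is C9, a carbon with one hydrogen.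

The product is an aldehyde with C6 as its carbonyl carbon. C1, drawn as a stereocentre, bears one hydrogen, the benzene ring, the aldehyde group and the allene chain through C9.

The new bond is C1-C9, and O5-C4 is gone. C1, C6, O5, C4, C7 and C9 are the six atoms of the ring at the transition state. C6-O5 rises to a double bond, C1-C6 drops to a single bond, and C4-C7 rises to a double bond. C7-C9, triple in the reactant, is a double bond in the product. C4 is the methylene end of the allene, and C7 is its middle carbon.

Electronic energies in the gas phase are used throughout; a reaction energy is the difference between the reactant and the product, each at its lowest located minimum; one set of geometries, optimised at B3LYP-D3(BJ)/def2-SVP, serves both levels.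

For this step the calculation gives a reaction energy of -15.5 kcal/mol at M06-2X/def2-TZVP and of -19.3 kcal/mol at ωB97M-V/def2-TZVP; that is a shift of -3.8 kcal/mol.

Among the 197 steps counted for this class, the shift has a median of -3.1 kcal/mol, eight of ten from -3.8 kcal/mol to -2.7 kcal/mol; this step, one of those counted, lies at the lower end of that span.

For a further step in this class, take 3.1 kcal/mol off the value at M06-2X/def2-TZVP, and the result estimates that step's reaction energy at ωB97M-V/def2-TZVP; 0.7 kcal/mol is the margin, that span's farthest reach from its median; it is the shift's spread that the margin measures: how near either level comes to the true value is another matter.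

On this step: -15.5 kcal/mol less 3.1 kcal/mol gives -18.6 kcal/mol; the calculation at ωB97M-V/def2-TZVP has -19.3 kcal/mol; the two values lie 0.7 kcal/mol apart, inside the margin.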